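Take the groups on the benzene ring of `FC(F)(F)O[c:4]1[c:5]([O:11][CH2:8][CH:9]=[CH2:7])cc[cH:6][cH:10]1`. C5 carries the ether oxygen O11, and O11 carries the allyl chain, with C8 as the methylene end on oxygen, C9 in the middle and C7 as the terminal methylene. Right next to C5 stands C4, and C4 carries the trifluoromethoxy group. C10 is the ring carbon on the other side of C4, and C6 is its neighbour; each bears a hydrogen.

Now set the two sides of the step beside each other: `FC(F)(F)O[c:4]1[c:5]([O:11][CH2:8][CH:9]=[CH2:7])cc[cH:6][cH:10]1>>FC(F)(F)O[C@:4]1([CH2:7][CH:9]=[CH2:8])[C:5](=[O:11])C=C[CH:6]=[CH:10]1`. What has happened to the allyl chain, do you think? It has left oxygen and is bonded to carbon, and it is bonded there by its other end: C7 was the terminal carbon of the chain, and in `[CH2:8]=[CH:9][CH2:7][C@:4]1(OC(F)(F)F)[CH:10]=[CH:6]C=C[C:5]1=[O:11]` it is attached to C4. So you can say that C4-C7 forms and O11-C8 breaks.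

Which bonds change their order? C5-O11 rises to a double bond, the ketone of the product. C8-C9 rises to a double bond and C9-C7 drops to a single bond, so the double bond of the chain has shifted along by one position. In the ring, C4-C5 and C10-C4 drop to single bonds and C6-C10 rises to a double bond. The ring keeps its six atoms, but it is a benzene ring no longer: C4 now holds four single bonds, to C5, C10, C7 and the oxygen of the trifluoromethoxy group.

And how do the atoms stand at the saddle point? There C4, C5, O11, C8, C9 and C7 form a ring of six atoms in a boat, and C10-C4 and C6-C10 lie outside that ring.

How high is the barrier to all this? Energies are electronic, at B3LYP-D3(BJ)/def2-SVP; the barrier is counted from the minimum at the reactant end of the path; each number in a solvent rests on single points at the gas-phase geometries and is set against the gas phase; 0.5 kcal/mol or less counts as about the same. For this step the calculation gives a barrier of 36.3 kcal/mol in the gas phase. In the conductor-like model acetonitrile lowers the barrier by 2.4 kcal/mol and toluene lowers it by 1.3 kcal/mol. In SMD acetonitrile lowers the barrier by 2.0 kcal/mol and toluene lowers it by 0.9 kcal/mol. The conductor-like model and SMD lie within 0.5 kcal/mol of each other in the barrier, for each solvent. By charge is meant the IAO charge. The labelled atoms are, as drawn, the ring carbons C4, C5, C10 and C6, the chain carbons C8, C9 and C7, and the ether oxygen O11, and the bonds that change at them are C4-C7, O11-C8, C5-O11, C8-C9, C9-C7, C4-C5, C10-C4 and C6-C10. At the transition state the labelled atoms bear 0.27 e more charge, signs aside, than at the reactant end of the path. Take 100 steps computed alike whose labelled atoms bear over 0.10 e more charge, signs aside, at the transition state: acetonitrile in the conductor-like model lowers the barrier in 71 of them, leaves it about the same in 20 and raises it in 9; this step is among the 71 with the lower barrier; in SMD acetonitrile lowers this step's barrier.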